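Student: The same two molecules can add to each other in two orientations; what sets the two transition states apart, and how high is each barrier?

Read the drawn structures before any number. The reactants are `C=[CH:3][N:7](C)C` and `N/[CH:2]=[CH:5]\O`. In the enamine, N7 carries two methyl groups and is bonded to C3, and C3 is one end of a terminal double bond. In the other reactant, C2 and C5 share a double bond; C2 bears the amino group and C5 bears the hydroxyl group.

Both channels have one change in common: N7-C3 breaks. In channel 1, C3-C5 forms and N7-C2 forms, giving `C=[CH:3][C@@H:5](O)[C@@H:2](N)[N:7](C)C`. In channel 2, C3-C2 forms and N7-C5 forms, giving `C=[CH:3][CH:2](N)[CH:5](O)[N:7](C)C`. In both products C5-C2 drops to a single bond. In each channel the reacting atoms form a ring of four atoms at the transition state. The fork is a question of which carbon receives the dimethylamino group and which receives the vinyl carbon.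

The forecaster reasoned that the amino group pushes electron density into the double bond more strongly than the hydroxyl group does. It reasoned that C5 should therefore be the nucleophilic carbon and that C2 should be the electrophilic one. The forecaster thought that N7 would keep its lone pair and act as the nucleophile as its bond to C3 stretches, while C3 would become short of electrons. The forecaster argued that channel 1 pairs these ends the right way round, and that channel 2 would have to build charge where the groups resist it. The forecaster expected that channel 1 would have the lower barrier.

A word on conventions: unless something else is named, an energy here is an electronic energy at B3LYP-D3/TZVP in the gas phase, and a barrier is counted from the separate reactants, each as the data set optimised it on its own. The energies are the RGD1 data set's own, at B3LYP-D3/TZVP; the set assigned each saddle point to its reaction with a trained classifier and reports no path followed from any of them at a DFT level; bond orders and charges are ours, at B3LYP-D3(BJ)/def2-SVP on the data set's geometries. On the two barriers: the blind forecast that channel 1 would have the lower barrier does not hold: the barrier in electronic energy at B3LYP-D3/TZVP in the gas phase (above the separate reactants, each as the data set optimised it on its own) on channel 1, 50.0 kcal/mol, and that on channel 2, 49.3 kcal/mol, are about the same. For the gap itself, the barrier in electronic energy at B3LYP-D3/TZVP in the gas phase (above the separate reactants, each as the data set optimised it on its own) of channel 2 and that of channel 1 lie 0.7 kcal/mol apart, which counts as about the same. As for a ranking, channel 2 and channel 1 lie too close to name a winner.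

Now the geometries. The optimised saddle point has 1.57 Å for C3-C5 and 2.19 Å for N7-C2 and 1.61 Å for N7-C3 at the transition state of channel 1. The other one has 1.85 Å for C3-C2 and 1.96 Å for N7-C5 and 1.53 Å for N7-C3 at the transition state of channel 2. For the bond common to both, N7-C3 at the transition state of channel 1, 1.61 Å, is longer than that bond at the transition state of channel 2, 1.53 Å.

How far has each bond come? Here the bond orders are of Wiberg's kind, in the IAO basis and the charges are IAO charges, at B3LYP-D3(BJ)/def2-SVP on the data set's geometries. In the first orientation C3-C5 is further along than N7-C2 at the transition state of channel 1, and at the transition state of channel 1, N7-C3 and N7-C2 are about equally far along. In the second, at the transition state of channel 2, C3-C2 is further along than N7-C3, and at the transition state of channel 2, N7-C5 is further along than N7-C3. Overall, the transition state is central in both channels.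

Next the charges on the two atoms that part. At the nitrogen, the charge on N7 at the transition state of channel 2, -0.11 e, is more positive than that at the transition state of channel 1, -0.22 e. At the vinyl carbon, the charge on C3 at the transition state of channel 1, -0.01 e, and that at the transition state of channel 2, -0.02 e, are about the same.

Finally the product sides: the reaction energy in electronic energy at B3LYP-D3/TZVP in the gas phase (between the molecules of the two sides, each as the data set optimised it on its own) on channel 2, -16.2 kcal/mol, is lower than that on channel 1, -13.2 kcal/mol.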